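The question: how high is the barrier for joining two molecules of `CC=C=O` into `C[C@H:7]1[C:2](=O)[C@@H:4](C)[C:5]1=O`, and how far does that number differ from level to level?

C7-C2 forms and C5-C4 forms; these are the two bonds to be made, and no bond breaks. C7-C5 drops to a single bond, and C4-C2 drops to a single bond. The two reactants, labelled, are `C[CH:7]=[C:5]=O` and `C[CH:4]=[C:2]=O`: C7 and C4 each carry a methyl group and a hydrogen, while C5 and C2 each carry a doubly bonded oxygen. Each new bond therefore joins the methyl-bearing carbon of one molecule to the oxygen-bearing carbon of the other. In the product, `C[C@@H:7]1[C:5](=O)[C@H:4](C)[C:2]1=O`, the carbons C7, C5, C4 and C2 make a four-membered ring.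

The saddle point of this step and the minima on both sides were optimised at B3LYP-D3(BJ)/def2-SVP in the gas phase; every other level here is a single point on those geometries. Three things are open. How high is the barrier at the level of the geometries themselves? What does the reaction energy come to there? And what do B3LYP-D3(BJ)/6-31G(d) and B3LYP-D3(BJ)/def2-TZVP give for these two quantities?

The level is B3LYP-D3(BJ)/def2-SVP in the gas phase and the energies are given in electronic energy, unless something else is named; a barrier is counted from the separated molecules. The step has a barrier of 11.3 kcal/mol in electronic energy above the separated molecules at B3LYP-D3(BJ)/def2-SVP in the gas phase. For the two sides of the step, the calculation finds a reaction energy of -30.2 kcal/mol in electronic energy between the separate, relaxed molecules of the two sides at B3LYP-D3(BJ)/def2-SVP in the gas phase.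

The next single point on these geometries yields a barrier of 10.3 kcal/mol in electronic energy above the separated molecules at B3LYP-D3(BJ)/6-31G(d)//B3LYP-D3(BJ)/def2-SVP in the gas phase. Beside it stands a reaction energy of -31.4 kcal/mol in electronic energy between the separate, relaxed molecules of the two sides at B3LYP-D3(BJ)/6-31G(d)//B3LYP-D3(BJ)/def2-SVP in the gas phase.

The third level yields a barrier of 13.7 kcal/mol in electronic energy above the separated molecules at B3LYP-D3(BJ)/def2-TZVP//B3LYP-D3(BJ)/def2-SVP in the gas phase. With it comes a reaction energy of -23.5 kcal/mol in electronic energy between the separate, relaxed molecules of the two sides at B3LYP-D3(BJ)/def2-TZVP//B3LYP-D3(BJ)/def2-SVP in the gas phase. Going from B3LYP-D3(BJ)/def2-SVP to B3LYP-D3(BJ)/def2-TZVP//B3LYP-D3(BJ)/def2-SVP, in electronic energy in the gas phase, raises the barrier, counted from the separated molecules, by 2.4 kcal/mol. Outside that comparison, ωB97M-V/def2-TZVP, which benchmarks usually find more accurate, gives this step a reaction energy of -30.0 kcal/mol on the same geometries. ωB97M-V/def2-TZVP also gives this step a barrier of 15.4 kcal/mol, though there it is not clearly the better level.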